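How high is the barrier of the step `Clc1ccc(NC(=O)C(=O)NC[C@H](CC(C)C)[N:6](CC)CC)cc1F.[CH2:8](C=C)[Br:1]>>c1c(ccc(Cl)c1F)NC(C(=O)NC[C@@H]([N+:6](CC)(CC)[CH2:8]C=C)CC(C)C)=O.[Br-:1]`, and how long are N6-C8 and C8-Br1 at the saddle?

The forecaster could see the structures and the bonds that change, but it could see no number of the calculation. As drawn, the step is a substitution of halide by a tertiary amine. N6 carries two ethyl groups and a branched carbon with an isobutyl arm. That branched carbon also carries a methylene group linked to an oxalamide unit, which ends in a ring bearing chlorine and fluorine. C8 stands between the vinyl group and Br1. N6-C8 forms and C8-Br1 breaks. The reactants are neutral, and the products are a cation with a formal positive charge on N6 and a bromide anion.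

The forecaster reasoned that separating these charges would be costly. It expected bromide to be a good leaving group, and it thought the allyl pi system should ease the transition state. The forecaster argued that the amide hydrogens of the oxalamide unit could reach the departing bromide and should stabilise it. It reasoned that such help would pull the transition state somewhat earlier. The forecaster judged that the groups on N6 would resist close approach to C8 and would raise the barrier. It weighed these effects and concluded with one value for the barrier. The forecaster concluded that C8-Br1 should be well stretched and that N6-C8 should be slightly long.

The origin of both geometries and energies is OrbMol v2 (a neural network potential). For the energies, the scale is gas-phase free energy (low modes after Grimme, at 298 K and 1 atm), from the two partners' complex, save where noted. This step has a barrier that comes to 36.2 kcal/mol. The blind guess of 21.0 kcal/mol for the barrier ended up 15.2 kcal/mol too low. The barrier comes from one starting conformer.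

Now the geometry of the saddle point. GFN2-xTB provided charges and Wiberg bond orders. The two changing bonds carry a bond order of 0.34 for N6-C8 in the transition structure and a bond order of 0.44 for C8-Br1. The three reacting atoms make an angle N6-C8-Br1 of 154° in the transition structure.

On the breaking bond, the computation returns C8-Br1 measuring 1.96 Å at the path's start and C8-Br1 at 2.58 Å at the transition state. The forecast of 2.52 Å for C8-Br1 proved 0.06 Å too short.

The forming bond comes next, with N6-C8 measuring 1.53 Å at the end of the path and N6-C8 at 2.02 Å at the saddle. The forecast of 2.12 Å for N6-C8 lay 0.10 Å too long. The potential aims to copy ωB97M-V with def2-TZVPD.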